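Question: in `C[C:2](C)=[C:3](C)C[N:5](C)[CH:7]=O>>C[C:2](C)([CH:7]=O)[C:3]1(C)C[N:5]1C`, with C2-C7 and N5-C3 to be made and N5-C7 to be broken, what barrier does the step have, and what is to be allowed for on a next step of its kind?

A carbon-carbon bond forms, a carbon-nitrogen bond forms, a carbon-nitrogen bond breaks and a carbon-carbon double bond becomes a single bond: this step and the other members of its class, steps that start from one molecule, taken from two public data sets and computed anew, share this pattern of bonds. The class takes in which changing bonds share an atom and leaves out all else in a structure; in size the members go up to 10 non-hydrogen atoms.

The reactant `C[C:2](C)=[C:3](C)C[N:5](C)[CH:7]=O` is a neutral, open-chain tertiary formamide. N5 carries three groups: a methyl group, the formyl carbon C7 and a methylene group. That methylene group links N5 to C3. C3 bears one methyl group and is joined by a double bond to C2, which bears two methyl groups. Neither alkene carbon carries a hydrogen. C7 bears one hydrogen and a double bond to an unlabelled oxygen. Along the chain, N5 and C3 stand two bonds apart, and C2 and C7 stand four bonds apart.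

The changes named in the question hand the formyl group from N5 to C2 and give N5 a new partner in C3, and C3-C2 drops to a single bond. At the saddle point the reacting atoms C2, C3, N5 and C7 form a ring of four atoms.

The product `C[N:5]1C[C:3]1(C)[C:2](C)(C)[CH:7]=O` holds a new three-membered ring of N5, C3 and the methylene carbon, an aziridine. Outside that ring, N5 bears its methyl group, and C3 bears a methyl group and C2. C2 is now a quaternary carbon with two methyl groups, C3 and C7, and C7 is an aldehyde carbon.

On geometries from B3LYP-D3(BJ)/def2-SVP throughout: electronic energies in the gas phase, with barriers from the minimum at the reactant end of the path. -1.0 kcal/mol: by so much this step's barrier moves from B3LYP/def2-SVP, 69.2 kcal/mol, to B3LYP-D3(BJ)/def2-SVP, 68.2 kcal/mol. The 182 steps of its class computed alike show -0.7 kcal/mol in the median for that change, eight of ten between -1.8 kcal/mol and +0.2 kcal/mol: this step lies inside that span. The class moves by -0.7 kcal/mol in the median, by less than its allowance; on a single step the median may help or not; for a next step computed alike expect the barrier at B3LYP-D3(BJ)/def2-SVP within 1.1 kcal/mol of its barrier at B3LYP/def2-SVP plus the class's median: it held in eight of ten or more of these steps. Left as it stands, this step's 69.2 kcal/mol at B3LYP/def2-SVP lies 1.0 kcal/mol from its barrier at B3LYP-D3(BJ)/def2-SVP; once the median is added the distance is 0.3 kcal/mol (the sum: 68.5 kcal/mol): within the allowance. This step is one of the 182 steps counted.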